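Which bonds have to be made and broken in `C[C:9](=O)[N:5](C)/[C:2](C)=[N:8]/CC#N>>C[C:9](=O)[N:8](CC#N)/[C:2](C)=[N:5]/C`, named by their atom labels? The step drawn here, read from left to right, is a 1,3-shift of an acyl group between the two nitrogens of an amidine. C9-N8 forms and C9-N5 breaks: one bond made, one bond lost, and both belong to the same carbon. What is C9? It is the carbonyl carbon of an acetyl group, and its oxygen and its methyl group stay bonded to it on both sides of the arrow.

Now look at what the reactant has around that carbon. What does N5 carry? It has three single bonds: to C9, to a methyl group and to C2. C2 is the amidine carbon, and besides its two nitrogens it bears a methyl group of its own. Its double bond is to N8. And N8? It has two neighbours, C2 and a methylene carbon, and that methylene carbon carries the cyano group. You will find no bond between N8 and C9 in the reactant.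

Two further bonds change, and both lie inside the amidine. N5-C2 rises to a double bond, and C2-N8 drops to a single bond. Which atoms, then, take part in the reaction? You can count four: C9, N5, C2 and N8. The methyl group on C2, the methyl group on N5 and the cyanomethyl group on N8 keep their places, and the cyano group has no bond on the list of changes.

What is new in the product? The acetyl group stands on N8, which now bears C9, C2 and the methylene carbon by single bonds, and N5 bears its methyl group and a double bond to C2.

B3LYP-D3(BJ)/def2-SVP, gas phase, for energies, geometries and harmonic frequencies alike; in this class one molecule passes through the saddle point, and both barriers count from the reactant at its lowest located minimum. Zero-point energy is what a molecule's vibrations keep at absolute zero; a barrier takes in its change from starting point to saddle point. In electronic energy 29.2 kcal/mol, with zero-point energy 27.4 kcal/mol: this reaction's correction comes to -1.8 kcal/mol. In the 59 reactions counted for this class the median correction is -1.7 kcal/mol, four in five from -2.0 kcal/mol to -1.4 kcal/mol. What to try on a further reaction of the class: take off 1.7 kcal/mol, allow a margin of 0.3 kcal/mol; at least four cases in five stayed inside that. Here: 29.2 kcal/mol less 1.7 kcal/mol leaves 27.5 kcal/mol, against 27.4 kcal/mol computed: 0.1 kcal/mol apart, inside the margin.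

How often such an estimate holds was counted on some computed cases of the class; for further cases it may hold less often.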